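`C=[C:4]([C:9](C)=O)/[C:3](C)=[N:1]/C`

Two bonds carry this rearrangement as drawn: C9-N1 forms and C9-C4 breaks. The reactant is `C=[C:4]([C:9](C)=O)/[C:3](C)=[N:1]/C`, in which the acetyl carbon C9 is attached to C4, C4 is attached to C3, and C3 is doubly bonded to the methyl-bearing nitrogen N1. The product is `C=[C:4]=[C:3](C)[N:1](C)[C:9](C)=O`, an allene whose central carbon is C4 and whose amide nitrogen N1 now holds C9. The acetyl group therefore moves from carbon to nitrogen across the C4, C3, N1 chain, and the reacting atoms C9, C4, C3 and N1 form a ring of four atoms in the transition state. Two further bonds take part within that ring. C3-C4 rises to a double bond, and C3-N1 drops to a single bond, as the drawn structures show.

Several questions remain open once the structures have been read. How high is the barrier for such a four-membered shift? Where on the path does the transition state lie? How many stages does the path have, and where does each of the two bonds to C9 reach the midpoint of its own change? The discussion below takes these in turn, going from the reactant end to the product end, and claims only what the calculation shows.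

Two conventions are needed. For the energies, energies are given in electronic energy at B3LYP-D3(BJ)/def2-SVP in the gas phase, unless something else is named, and a barrier is counted from the minimum at the reactant end of the path. For the bonding, bond orders are Wiberg bond orders in the IAO basis.

The place to look on the way up is C9, which is still held by C4 while N1 stands across the ring. The calculation finds that 25% into the stretch of the path in which the bonds change, the electronic energy at B3LYP-D3(BJ)/def2-SVP in the gas phase stands at 25.9 kcal/mol above the minimum at the reactant end of the path; C9-N1 is 2.00 Å long (bond order 0.24), C9-C4 is 1.59 Å long (0.88).

What matters next is the top of the profile. In the calculation, the transition state comes at 48% of the stretch of the path in which the bonds change. As a description of its character, judged by how far the bond changes have come, the transition state is late. The height of this point comes out as a 43.0 kcal/mol barrier in electronic energy above the minimum at the reactant end of the path at B3LYP-D3(BJ)/def2-SVP in the gas phase. A second treatment of the same geometries gives a 45.7 kcal/mol barrier in electronic energy above the minimum at the reactant end of the path at ωB97M-V/def2-TZVP//B3LYP-D3(BJ)/def2-SVP in the gas phase.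

On the question of the sequence, the calculation offers a midpoint for each bond separately. For the new bond, C9-N1 reaches half of its change at 40% of the stretch of the path in which the bonds change. For the old one, C9-C4 reaches half of its change at 47% of that stretch. On the overall form of the profile, the path has a single stage.

Beyond the top, attention returns to C9 and its two partners, now on the product side, where the amide linkage and the allene are taking their drawn form. According to the calculation, 75% into the stretch of the path in which the bonds change, the electronic energy at B3LYP-D3(BJ)/def2-SVP in the gas phase stands at 20.1 kcal/mol above the minimum at the reactant end of the path; C9-N1 is 1.44 Å long (bond order 0.98), C9-C4 is 2.63 Å long (0.02).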